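Which bonds must be made and broken in `[C-:3]#[O+:4].N[N:9](N)[CH:7]=O>>N[N:9](N)[C:3](=[O:4])[CH:7]=O`, and what does this step's barrier say about a next step of its class?

Sorted by what happens to the bonds, this step stands with steps that start from two molecules, from a public data set, recomputed alike, in which likewise a carbon-carbon bond forms, a carbon-nitrogen bond forms, a carbon-nitrogen bond breaks and a carbon-oxygen triple bond becomes a double bond. The sorting looks at the changing bonds and at which of them share an atom, at nothing beyond in the molecules; the members hold up to 10 non-hydrogen atoms.

C3-C7 forms and N9-C3 forms, while N9-C7 breaks, and C3-O4 drops to a double bond. One reactant is carbon monoxide, a molecule of two atoms drawn with a triple bond, a formal negative charge on C3 and a formal positive charge on O4. C3 carries no other atom. The other reactant is a formamide derivative in which N9 bears two amino groups in addition to C7. C7 is a formyl carbon: it carries one hydrogen and a doubly bonded oxygen that has no label. The two amino nitrogens have no labels either, and N9 is drawn neutral, with three single bonds. In the calculation the transition state has a ring of three of the four labelled atoms, C3, C7 and N9, with O4 outside it. The product is one molecule that holds every non-hydrogen atom of both reactants. What is new in it is C3 set between N9 and C7: C3 is now an amide carbonyl carbon bearing O4, and C7 is an aldehyde carbon.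

Both barriers are electronic energies in the gas phase, counted from the separated molecules, on geometries from B3LYP-D3(BJ)/def2-SVP. From M06-2X/def2-TZVP to ωB97M-V/def2-TZVP this step's barrier goes from 57.3 kcal/mol to 57.6 kcal/mol: by +0.3 kcal/mol. Eight of ten of the 68 steps of its class computed alike show a move between -0.4 kcal/mol and +1.3 kcal/mol, with a median of +0.5 kcal/mol: this step lies inside that span. In the median the class hardly moves, by +0.5 kcal/mol: what matters is the allowance; what carries over to a next step computed alike is the barrier at M06-2X/def2-TZVP plus the class's median, with an allowance of 0.9 kcal/mol, as an estimate of the barrier at ωB97M-V/def2-TZVP: eight of ten or more of the counted steps lay inside. Taken as it is, this step's barrier at M06-2X/def2-TZVP misses the one at ωB97M-V/def2-TZVP by 0.3 kcal/mol; with the median added the sum reads 57.8 kcal/mol and misses by 0.2 kcal/mol: within the allowance. This step is one of the 68 steps counted.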